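`[CH:4]#[N+:1][S-:6].c1cc([C:7]2=[CH:3]CCC2)co1`

A hydrogen on C4, a furan ring on C7 and a hydrogen on C3 are the groups that stand on the reacting atoms in the reaction as drawn, `[CH:4]#[N+:1][S-:6].c1cc([C:7]2=[CH:3]CCC2)co1>>c1cc([C@@:7]23CCC[C@@H:3]2[S:6][N:1]=[CH:4]3)co1`. The step drawn here, read from left to right, is a 1,3-dipolar cycloaddition of a nitrile sulfide to an alkene. The nitrile sulfide `[CH:4]#[N+:1][S-:6]` is an open chain of three heavy atoms, C4, N1 and S6, drawn with a triple bond between C4 and N1, a single bond between N1 and S6, a formal positive charge on N1 and a formal negative charge on S6. Its only substituent is the hydrogen on C4. The alkene `[CH:3]1=[C:7](c2ccoc2)CCC1` is a cyclopentene: a five-membered carbon ring of C7, C3 and three methylene groups, with the double bond C7-C3 inside the ring. C7 carries no hydrogen; its neighbours are C3, a ring methylene and a furan carbon that has no bond to the furan oxygen. C3 carries one hydrogen, and its other neighbours are C7 and a ring methylene. Two bonds form in this step: C4-C7 joins the carbon end of the nitrile sulfide to the alkene carbon that bears the furan ring, and S6-C3 joins the sulfur end to the alkene carbon that bears hydrogen. C7-C3 drops to a single bond, and C4-N1, a triple bond as drawn in the nitrile sulfide, is a double bond in the product. The product `[CH:4]1=[N:1][S:6][C@H:3]2CCC[C@@:7]12c1ccoc1` has a new five-membered ring of C4, N1, S6, C3 and C7, fused to the carbon ring along C7-C3 and free of formal charges; C7 now bears C4 beside the furan ring, and C3 bears S6 beside its hydrogen. In this class two molecules meet at the saddle point; level, geometries and harmonic frequencies: B3LYP-D3(BJ)/def2-SVP, gas phase; both barriers count from the separated molecules. Added here is the change in zero-point energy, the energy that a molecule's vibrations keep even at absolute zero. The barrier goes from 4.2 kcal/mol in electronic energy to 5.5 kcal/mol with zero-point energy: by +1.3 kcal/mol. Four in five of 491 counted reactions of the class show a correction from +0.7 kcal/mol to +1.3 kcal/mol, median +1.0 kcal/mol. Adding 1.0 kcal/mol to the electronic barrier of each of these reactions gave the one with zero-point energy to within 0.3 kcal/mol in at least four cases in five: the margin to keep. For this reaction the sum is 5.2 kcal/mol, the computed barrier 5.5 kcal/mol: a gap of 0.3 kcal/mol, inside the margin.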